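`CO[C:4]1=[N:6][C@H:3](c2ccc([N+](=O)[O-])cc2)[CH2:5]1`

One bond has to break and three have to change order: C5-C3 breaks, C5-C4 rises to a double bond, N6-C3 rises to a double bond, and C4-N6 drops to a single bond. No connection is made between atoms that were apart in the starting material. Drawn out in full, with the labels on the reacting atoms, the reaction is `CO[C:4]1=[N:6][C@H:3](c2ccc([N+](=O)[O-])cc2)[CH2:5]1>>CO[C:4](/[N:6]=[CH:3]/c1ccc([N+](=O)[O-])cc1)=[CH2:5]`.

The starting material, `CO[C:4]1=[N:6][C@H:3](c2ccc([N+](=O)[O-])cc2)[CH2:5]1`, is a four-membered ring of three carbons and one nitrogen, with one carbon-nitrogen double bond in the ring. Going round it by label, C4 is joined to N6, N6 to C3, C3 to C5, and C5 back to C4. C4 carries the methoxy group, attached through its oxygen, and no hydrogen. C3 carries one hydrogen and an aryl group, a benzene ring with a nitro group para to the point of attachment, and it is drawn as a stereocentre of defined configuration. C5 is a plain methylene, with two hydrogens and no other group. N6 has no substituent outside the ring.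

The product, `[CH2:5]=[C:4](/[N:6]=[CH:3]/c1ccc([N+](=O)[O-])cc1)OC`, has the benzene ring as its one remaining ring. Its backbone is the open chain C5, C4, N6, C3, with the methylene at one end and the carbon bearing the aryl group at the other. The methoxy group stays on C4, in the middle of the chain. C3 keeps its hydrogen and its aryl group, and the nitro group stands where it stood on the benzene ring. The aryl group and C4 are drawn on opposite sides of N6-C3, and the product has no stereocentre.

A card of this reaction's class is counted over 41 reactions that we have computed ourselves, each with a path that joins its two ends; each is, as drawn, a four-electron ring opening of a 1-azetine; all of them start from a 2-methoxy-1-azetine with a group at position 4. At ωB97M-V/def2-TZVP//B3LYP-D3(BJ)/def2-SVP in the gas phase, all energies are electronic; a barrier counts from the minimum at the reactant end of the path. On the card the middle eight tenths of the barriers run from 27.7 kcal/mol to 38.9 kcal/mol, around a median of 34.8 kcal/mol. As an estimate for a member left out, the median of the others has a mean absolute error of 2.9 kcal/mol; for 54% of the members it lies within two kcal/mol. Left out in its turn, this reaction is given 34.8 kcal/mol. Calculated, the barrier is 35.1 kcal/mol. Against the card's middle eight tenths this barrier lies inside the span. The estimate came out 0.3 kcal/mol too low, a miss smaller than the card's mean error of 2.9 kcal/mol. At the saddle point, for C5-C3 eight of ten of the card's reactions have 2.12 Å to 2.17 Å, the card estimates 2.16 Å, and the calculation gives 2.17 Å. As judged by how far its bonds have changed, the saddle point is central.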